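The forecaster could see the drawn structures, the list of bonds that change, and the level and medium of the calculation; it could see no energy, no length and no bond order. The reactant is `COC(=O)CN(N)C(C)C`, and the labelled reaction is `CO[C:9](C[N:4](N)[CH:5](C)[CH3:7])=[O:1]>>C[CH:5]=[CH2:7].CO[C:9]1([OH:1])C[N:4]1N`. Read off the drawing, N4 carries an amino group, an isopropyl group through C5, and a methylene group that joins it to the ester carbon C9. In the products the isopropyl group appears as `[CH2:7]=[CH:5]C`, and the rest of the molecule as `CO[C:9]1([OH:1])C[N:4]1N`, in which N4, C9 and the methylene carbon make a ring of three atoms. Four bonds differ between the two drawings. N4-C9 forms and O1-H7 forms, while C7-H7 breaks and C5-N4 breaks. The six atoms H7, C7, C5, N4, C9 and O1 form the ring of reacting atoms at the transition state.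

The forecaster reasoned that the small ring of the product would be costly to make. It reasoned that C9 would give up its conjugation with the ester oxygen on becoming tetrahedral, so that the product should lie above the reactant in energy. The forecaster thought that a hydrogen from an unactivated methyl group would be given up reluctantly, and that a carbonyl oxygen would be a weakly basic acceptor for it. In the forecaster's view the amino group on N4 would help the nitrogen as a nucleophile only slightly. The forecaster concluded that the barrier would be that of a demanding fragmentation in one step. From the expected energy difference between the two sides the forecaster inferred that the transition state should look like the products. The forecaster pictured the bond from C5 to N4 as largely broken there, and it pictured the bond from N4 to C9 as substantially made.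

Geometry comes before the energies. The saddle point shows 1.58 Å for N4-C9 and 1.23 Å for O1-H7 and 1.41 Å for C7-H7 and 2.03 Å for C5-N4 at the transition state. For the electronic picture one definition is needed: by bond order is meant the Wiberg bond order in the IAO basis, by charge the IAO charge, at B3LYP-D3(BJ)/def2-SVP on the data set's geometries. On the ring-closing bond, N4-C9 has made 76% of its change in bond order at the transition state, and on the bond to the departing group, C5-N4 has made 58% of its change in bond order. On the two bonds to the hydrogen: C7-H7 and O1-H7 are about equally far along at the transition state. Over the whole set, the four forming and breaking bonds have made 60% of their change in bond order on average at the transition state. The calculation also gives a C9-O1 bond order of 1.19 and a C5-C7 bond order of 1.34.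

For the energies a convention applies: unless something else is named, an energy here is an electronic energy at B3LYP-D3/TZVP in the gas phase, and a barrier is counted from the reactant as the data set optimised it on its own. Bond orders and charges are ours, at B3LYP-D3(BJ)/def2-SVP on the geometries of the RGD1 data set; the energies are that set's own, at B3LYP-D3/TZVP; the set assigned the saddle point to this reaction with a trained classifier, and it reports no path followed from it at a DFT level. The calculation gives a barrier of 87.5 kcal/mol in electronic energy at B3LYP-D3/TZVP in the gas phase (above the reactant as the data set optimised it on its own). Between the two sides it gives a 60.2 kcal/mol reaction energy in electronic energy at B3LYP-D3/TZVP in the gas phase (between the molecules of the two sides, each as the data set optimised it on its own). For the back reaction it gives a reverse barrier of 27.3 kcal/mol in electronic energy at B3LYP-D3/TZVP in the gas phase (above the separate products, each as the data set optimised it on its own).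

The verdicts can now be taken item by item. On the height of the barrier: the blind forecast of 52.0 kcal/mol for the barrier in electronic energy at B3LYP-D3/TZVP in the gas phase (above the reactant as the data set optimised it on its own) was 35.5 kcal/mol too low. On the position of the saddle point: the blind forecast that the transition state would be late holds: the saddle point is late. On the ring-closing bond: the blind forecast of 1.85 Å for N4-C9 at the transition state was 0.27 Å too long. On the bond to the departing group: the forecast of 2.05 Å for C5-N4 was 0.02 Å too long, which counts as a hit.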